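`CC(=O)c1ccc([C:5]2=[CH:2][CH:3]=[CH:6][CH2:4][S:8]2)cc1`

I start with what sits on the ring. C5 carries an aryl ring with an acetyl group para to it, and C5 is also bonded to S8. S8 links on to C4, a methylene and the one saturated ring carbon. C2, C3 and C6 each hold one hydrogen. The ring as drawn has six members. Here is the reaction: `CC(=O)c1ccc([C:5]2=[CH:2][CH:3]=[CH:6][CH2:4][S:8]2)cc1>>CC(=O)c1ccc([C:5](/[CH:2]=[CH:3]\[CH:6]=[CH2:4])=[S:8])cc1`. I read the change straight off the two sides. S8-C4 breaks. S8-C5 rises to a double bond, and C2-C5 drops to a single bond. C3-C2 rises to a double bond, C6-C3 drops to a single bond, and C4-C6 rises to a double bond. As drawn, from left to right, this step is a six-electron ring opening of a 2H-thiopyran, in which the bond from sulfur to the saturated ring carbon breaks, to an open-chain thiocarbonyl compound with a cis middle double bond.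

What should the energies look like? The forecaster reasoned that a carbon-sulfur double bond was weak. It reasoned that the ring should therefore sit below its open isomer, so the step should run uphill. A concerted opening would have to pay for part of that weak pi bond in its barrier. The aryl group on C5 should conjugate with the new thiocarbonyl, and the acetyl group should extend that conjugation. That conjugation should temper the reaction energy, and it should ease the barrier too.

Time for numbers. I fix the convention first: unless the sentence names something else, read every energy as electronic energy at ωB97M-V/def2-TZVP on geometries from B3LYP-D3(BJ)/def2-SVP in the gas phase and every barrier as measured from the reactant at its lowest located minimum. The calculation gives a 33.9 kcal/mol barrier in electronic energy above the reactant at its lowest located minimum at ωB97M-V/def2-TZVP//B3LYP-D3(BJ)/def2-SVP in the gas phase. The blind forecast of 31.0 kcal/mol for the barrier in electronic energy above the reactant at its lowest located minimum at ωB97M-V/def2-TZVP//B3LYP-D3(BJ)/def2-SVP in the gas phase turned out 2.9 kcal/mol too low.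

Is that the barrier? It depends on the kind of energy, so I walk through them. Zero-point energy first: I write down a 32.5 kcal/mol barrier in electronic energy with zero-point energy above the reactant at its lowest located minimum at ωB97M-V/def2-TZVP//B3LYP-D3(BJ)/def2-SVP in the gas phase. The enthalpy of activation is the enthalpy of the saddle point minus that of the reactant, so it holds zero-point and thermal energy on top of the electronic term. Here I note a 32.6 kcal/mol barrier in enthalpy above the reactant at its lowest located minimum at ωB97M-V/def2-TZVP//B3LYP-D3(BJ)/def2-SVP in the gas phase. Next stands a 32.3 kcal/mol barrier in free energy (harmonic, 1 atm) above the reactant at its lowest located minimum at ωB97M-V/def2-TZVP//B3LYP-D3(BJ)/def2-SVP in the gas phase. Then I change the treatment of the low modes and get a 32.4 kcal/mol barrier in free energy (low modes after Grimme, 1 atm) above the reactant at its lowest located minimum at ωB97M-V/def2-TZVP//B3LYP-D3(BJ)/def2-SVP in the gas phase. Now the standard state: I write a 32.3 kcal/mol barrier in free energy (harmonic, 1 M) above the reactant at its lowest located minimum at ωB97M-V/def2-TZVP//B3LYP-D3(BJ)/def2-SVP in the gas phase and a 32.4 kcal/mol barrier in free energy (low modes after Grimme, 1 M) above the reactant at its lowest located minimum at ωB97M-V/def2-TZVP//B3LYP-D3(BJ)/def2-SVP in the gas phase.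

Now I hold the geometries and switch the level. One set of structures, the saddle point and the minima on both sides as optimised at B3LYP-D3(BJ)/def2-SVP, gives a barrier in electronic energy above the reactant at its lowest located minimum in the gas phase of 26.9 kcal/mol at B3LYP-D3(BJ)/def2-SVP, 26.4 kcal/mol at B3LYP-D3(BJ)/6-31G(d), 27.2 kcal/mol at B3LYP-D3(BJ)/def2-TZVP, 32.5 kcal/mol at ωB97X-D/def2-SVP and 33.9 kcal/mol at ωB97M-V/def2-TZVP. I check each shift in turn. Going from B3LYP-D3(BJ)/def2-SVP to B3LYP-D3(BJ)/6-31G(d)//B3LYP-D3(BJ)/def2-SVP, in electronic energy in the gas phase, moves the barrier, counted from the reactant at its lowest located minimum, by 0.5 kcal/mol: the two values count as about the same. Going from B3LYP-D3(BJ)/def2-SVP to B3LYP-D3(BJ)/def2-TZVP//B3LYP-D3(BJ)/def2-SVP, in electronic energy in the gas phase, moves the barrier, counted from the reactant at its lowest located minimum, by 0.3 kcal/mol: the two values count as about the same. Going from B3LYP-D3(BJ)/def2-SVP to ωB97X-D/def2-SVP//B3LYP-D3(BJ)/def2-SVP, in electronic energy in the gas phase, raises the barrier, counted from the reactant at its lowest located minimum, by 5.6 kcal/mol.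

Solvent comes last. Going from the gas phase to a conductor-like polarizable continuum model of acetonitrile at B3LYP-D3(BJ)/def2-SVP, in electronic energy, moves the barrier, counted from the reactant at its lowest located minimum, by 0.2 kcal/mol: the two values count as about the same, and going from the gas phase to the SMD (solvation model based on density) continuum model of acetonitrile at B3LYP-D3(BJ)/def2-SVP, in electronic energy, moves the barrier, counted from the reactant at its lowest located minimum, by 0.0 kcal/mol: the two values count as about the same. Going from the gas phase to a conductor-like polarizable continuum model of toluene at B3LYP-D3(BJ)/def2-SVP, in electronic energy, moves the barrier, counted from the reactant at its lowest located minimum, by 0.1 kcal/mol: the two values count as about the same, and going from the gas phase to the SMD (solvation model based on density) continuum model of toluene at B3LYP-D3(BJ)/def2-SVP, in electronic energy, moves the barrier, counted from the reactant at its lowest located minimum, by 0.0 kcal/mol: the two values count as about the same.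

Where does the step lead? I land on a 20.3 kcal/mol reaction energy in electronic energy between the reactant and the product, each at its lowest located minimum at ωB97M-V/def2-TZVP//B3LYP-D3(BJ)/def2-SVP in the gas phase. The blind forecast of 12.0 kcal/mol for the reaction energy in electronic energy between the reactant and the product, each at its lowest located minimum at ωB97M-V/def2-TZVP//B3LYP-D3(BJ)/def2-SVP in the gas phase turned out 8.3 kcal/mol too low. The path yields a 26.5 kcal/mol reaction energy in electronic energy between the minima at the two ends of the path at ωB97M-V/def2-TZVP//B3LYP-D3(BJ)/def2-SVP in the gas phase. It also carries a 21.7 kcal/mol reaction energy in electronic energy between the minima at the two ends of the path at B3LYP-D3(BJ)/def2-SVP in the gas phase.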